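How high is the wall between this open chain and its five-membered ring? The step as drawn is `c1ccc([C:3](=[O:9])[N-:8][N+:6]#[C:4]c2cccnc2)cc1>>c1ccc(-[c:3]2[o:9][c:4](-c3cccnc3)[n:6][n:8]2)cc1`. As drawn, from left to right, this step is a ring closure of an N-acyl nitrile imine to a 1,3,4-oxadiazole.

Start with the left side. C3 carries the phenyl ring, the carbonyl oxygen O9 and N8, and N8 bears a formal negative charge. N8 is joined to N6, which bears a formal positive charge, and N6 is triple-bonded to C4. C4 carries the pyridine ring. The right side is a five-membered ring with one oxygen and two nitrogens. As drawn, one new bond forms: C4-O9. The oxygen therefore reaches across the chain to the far carbon. The drawing also changes C4-N6, C3-O9 and N8-C3, as all three end up inside the ring.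

How long is the new link on the way over, and how long once the ring is closed? The optimised structures have C4-O9 at 2.31 Å at the transition state, and C4-O9 at 1.36 Å at the product end of the path. By bond order is meant the Wiberg bond order in the IAO basis, by charge the IAO charge, at B3LYP-D3(BJ)/def2-SVP. How far has the new bond come at the top of the path? C4-O9 has made 16% of its change in bond order at the transition state. For the three neighbouring bonds, the calculation has C3-O9 with a bond order of 1.60, N8-C3 with a bond order of 1.19 and C4-N6 with a bond order of 2.19.

Does O9 hand charge over to C4 by then? On the carbon side there is C4 with a charge of 0.10 e at the reactant end of the path, and C4 with a charge of 0.18 e at the transition state. On the oxygen side there is O9 with a charge of -0.48 e at the reactant end of the path, and O9 with a charge of -0.47 e at the transition state.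

Where does this put the top of the path between the two ends? The transition state is early. The path has a single stage.

So how high is the wall? Barriers are counted from the minimum at the reactant end of the path; unless something else is named they are given in electronic energy, in the gas phase, at ωB97M-V/def2-TZVP//B3LYP-D3(BJ)/def2-SVP. The calculation puts the step at a barrier of 4.9 kcal/mol in electronic energy above the minimum at the reactant end of the path at ωB97M-V/def2-TZVP//B3LYP-D3(BJ)/def2-SVP in the gas phase. And where does the step end? The ring comes out with a reaction energy in electronic energy between the minima at the two ends of the path at ωB97M-V/def2-TZVP//B3LYP-D3(BJ)/def2-SVP in the gas phase that comes to -41.3 kcal/mol.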